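Two bonds have to be made in `C[N-:5][N+:3]#[C:4]C(F)(F)F.C[C:9]#[C:2]C(F)F>>C[n:5]1[n:3][c:4](C(F)(F)F)[c:9](C)[c:2]1C(F)F`: C4-C9 and N5-C2. Every link already drawn between the heavy atoms survives into the product; what alters is how the electrons are drawn around them. The step drawn here, read from left to right, is a 1,3-dipolar cycloaddition of a nitrile imine to an alkyne.

The nitrile imine `C[N-:5][N+:3]#[C:4]C(F)(F)F` carries the three atoms N5, N3 and C4 in a row. N5 bears a methyl group and a formal negative charge, N3 bears a formal positive charge, and N3 is joined to C4 by a triple bond as drawn. C4 bears the trifluoromethyl group. The alkyne `C[C:9]#[C:2]C(F)F` offers the triple bond C9-C2, with a methyl group on C9 and a difluoromethyl group on C2. N5 and C4 are the two ends of the row, and C9 and C2 are the two ends of the alkyne triple bond. C4 has to reach C9 and N5 has to reach C2, so the row of three atoms and the two alkyne carbons close into a ring. In the product `C[n:5]1[n:3][c:4](C(F)(F)F)[c:9](C)[c:2]1C(F)F` that ring has five atoms, in the sequence N5, N3, C4, C9, C2; N5 keeps its methyl group, and each of the three ring carbons keeps its substituent.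

The drawing leaves two things open: the height of the climb and the place of its summit. To read the numbers, unless something else is named, an energy here is an electronic energy at B3LYP-D3(BJ)/def2-SVP in the gas phase and a barrier is counted from the complex of the two partners. Likewise, the charges are IAO charges and the bond orders are of Wiberg's kind, in the IAO basis.

Where on the way does the transition state lie? 20% of the stretch of the path in which the bonds change lies before the transition state. And how far have the two forming bonds moved there? The two forming bonds have made 15% of their change in bond order at the transition state, on average: by that measure (under 40% early, over 60% late) it is early; where it lies on the way, in per cent of the stretch, is another measure. How high is that summit? The calculation finds a 9.2 kcal/mol barrier in electronic energy above the complex of the two partners at B3LYP-D3(BJ)/def2-SVP in the gas phase. Beside it stands an 11.7 kcal/mol barrier in electronic energy above the complex of the two partners at ωB97M-V/def2-TZVP//B3LYP-D3(BJ)/def2-SVP in the gas phase. The path runs in one stage.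

The atoms to look at now are C4, C9, N5 and C2: at 25% of the stretch of the path in which the bonds change, the electronic energy at B3LYP-D3(BJ)/def2-SVP in the gas phase is 9.0 kcal/mol above the complex of the two partners, with C4-C9 at 2.26 Å (bond order 0.28), N5-C2 at 2.41 Å (0.21). Then, for the same four atoms, at 99% of that stretch the energy is -79.6 kcal/mol, with C4-C9 at 1.46 Å (bond order 1.23), N5-C2 at 1.45 Å (1.16). The point at 99% of that stretch is not the path's end: its energy stands 28.1 kcal/mol above the minimum at the product end of the path. The calculation gives a reaction energy of -107.7 kcal/mol in electronic energy between the minima at the two ends of the path at B3LYP-D3(BJ)/def2-SVP in the gas phase.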